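A: On seeing `[C@@H]1([C@@H](O[C@@H]([C@H]1O)CO)n1c2ncnc(c2nc1)C[N:8](CC(=O)O)CCC[CH2:6][Br:7])O>>O1[C@@H]([C@H]([C@@H](O)[C@@H]1n1c2c(c(ncn2)C[N+:8]2(CCC[CH2:6]2)CC(=O)O)nc1)O)CO.[Br-:7]`, the forecaster reasoned that N8 should attack C6 from the back and expel bromide.

B: How would you name the step?

A: The step is a displacement of bromide by an amine of the same chain, which closes a ring. The product is a five-membered ring with a formal positive charge on its nitrogen, and bromide is the anion.

B: What would that charge cost?

A: The forecaster argued that a neutral molecule turning into a separated cation and anion should pay dearly for charge separation at the transition state.

B: And what should ease it?

A: Closing a five-membered ring was expected to be kinetically favourable. The forecaster judged the nitrogen fairly nucleophilic. The carboxymethyl and purinylmethyl groups were expected to reduce its donor strength somewhat. The most useful help was expected from the hydroxyl of the carboxylic acid. It should stabilise the growing negative charge on the departing bromide. The purine ring might add polarisable stabilisation, and the ion pair was expected to stay close.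

B: Where would that put the transition state?

A: The forecaster pictured it as late, because the bromide would have to leave before the developing charges were compensated. The C6-Br7 bond should be stretched well beyond its normal length. The forming N8-C6 bond should be fairly short. It should stay longer than the final bond.

B: And the barrier?

A: The forecaster concluded that it should lie under that of a comparable intermolecular step.

B: Now the calculation. How high is the climb?

A: Energies are gas-phase electronic energy, counted from the reactant-side minimum, save where noted. OrbMol v2 (a neural network potential) produced the energies and geometries. The computation returns a barrier of 25.5 kcal/mol. The blind forecast of 26.0 kcal/mol for the barrier lies 0.5 kcal/mol over the calculated value. The path was traced from a single starting conformer.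

B: And the product side?

A: This step carries an 11.3 kcal/mol reaction energy, between the minima at either end, where the products remain together as an ion pair.

B: How far have the two bonds changed at the saddle point?

A: GFN2-xTB provided the bond orders, of Wiberg's kind. The saddle point has a bond order of 0.35 for N8-C6 at the saddle and a bond order of 0.51 for C6-Br7.

B: Give me the lengths of the forming bond.

A: The product has an N8-C6 separation of 1.53 Å at the end of the path. The saddle point has N8-C6 of length 2.02 Å at the saddle. The forecast of 2.02 Å for N8-C6 is exactly the calculated value.

B: And the breaking bond?

A: The reactant has C6-Br7 of length 1.97 Å at the path's reactant end. The saddle point has C6-Br7 at 2.57 Å in the transition structure. The forecast of 2.60 Å for C6-Br7 is 0.03 Å longer than the calculated value. The potential aims to copy ωB97M-V in def2-TZVPD. The reaction energy is uphill only because nothing solvates the ions in the gas phase: in a polar solvent such a ring closure runs downhill, to the ammonium salt.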